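In `C/[CH:9]=[CH:4]/[NH:3][CH:1]=O>>[H]/[N:3]=[CH:4]\[CH:9](C)[CH:1]=O`, C1-C9 forms. N3-C1 breaks. A carbon-carbon bond forms, a carbon-nitrogen bond breaks, a carbon-nitrogen single bond becomes a double bond and a carbon-carbon double bond becomes a single bond: this pattern the step shares with the other members of its class, steps that start from one molecule, all from two public data sets, all recomputed at one level. The sorting looks at the changing bonds and at which of them share an atom, at nothing beyond in the molecule; the members hold up to 10 non-hydrogen atoms.

What is the reactant? `C/[CH:9]=[CH:4]/[NH:3][CH:1]=O` is a formamide whose nitrogen, N3, carries a propenyl group. N3 bears one hydrogen and is bonded to C1 and C4. C1 is the formyl carbon, with its hydrogen and its doubly bonded oxygen. C4 and C9 are the two carbons of the double bond: C4 bears one hydrogen and N3, and C9 bears one hydrogen and the methyl group.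

Which other bonds change? N3-C4 rises to a double bond, and C4-C9 drops to a single bond.

What do the reacting atoms form at the saddle point? There C1, N3, C4 and C9 form a ring of four atoms.

What is new in the product? In `[H]/[N:3]=[CH:4]\[CH:9](C)[CH:1]=O` the formyl group stands on C9, which now bears its hydrogen, the methyl group, C1 and C4 through single bonds. C4 is now an imine carbon, and N3 is an imine nitrogen with its hydrogen.

Both barriers count from the minimum at the reactant end of the path, at B3LYP-D3(BJ)/def2-SVP, with geometries and harmonic frequencies of that level, as an ideal gas at 298.15 K and 1 atm; in this class one molecule passes through the saddle point. A free energy of activation holds more than the electronic barrier: the changes in zero-point energy and thermal enthalpy, and the entropy change times minus the temperature. A correction of -1.8 kcal/mol leads from this step's barrier of 74.7 kcal/mol in electronic energy to 72.9 kcal/mol in free energy. Among 194 steps of this class the correction runs from -3.4 kcal/mol to -0.6 kcal/mol in four cases of five, with -1.7 kcal/mol as its median; the step told here lies inside that range. On a further step of the class take 1.7 kcal/mol off the electronic barrier and keep a margin of 1.7 kcal/mol: that held in at least four of five counted steps. On this step the rule predicts 73.0 kcal/mol, the calculation finds 72.9 kcal/mol, 0.1 kcal/mol away, inside the margin.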